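`N[CH:5]=O.N[CH:9]=[O:4]`

Faced with two copies of the same small amide, the forecaster thought at once of a hydride shift tied to the closing of a carbon-oxygen bond, with nothing present to help either carbonyl group. The two molecules are alike as drawn and differ only in the part they play: partner A is `NC=O`, which bears C5 and H5, and partner B is `NC=O`, which bears O4 and C9. Reading the labelled reaction `N[CH:5]=O.N[CH:9]=[O:4]>>N[C:5](=O)[O:4][CH2:9]N`, the formyl hydrogen H5 leaves its carbon, so C5-H5 breaks. H5-C9 forms on the other molecule, and C5-O4 forms as the carbonyl oxygen of that molecule joins the carbon that gave up the hydrogen. The drawn double bond C9-O4 drops to a single bond in the product `N[CH2:9][O:4][C:5](N)=O`. The four reacting atoms C5, H5, C9 and O4 make up a ring of four atoms at the transition state.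

The forecaster reasoned that so tight a ring would force bent, poor geometries on both the hydrogen transfer and the attack of the oxygen. It reasoned further that the amino groups would work against the step on both sides. On the side that gives up the hydrogen, the forecaster argued that loss of a hydride should be unfavourable, since the positive centre left at C5 would be only partly stabilised until O4 arrived. On the other side, the amino group was thought to feed electrons into the carbonyl group, so that C9 would be a reluctant acceptor of the hydrogen and O4 would be a weak nucleophile, though the point about O4 is mistaken, since such donation makes the oxygen more nucleophilic. From these two effects the forecaster inferred its value for the barrier. For the geometry, the forecaster pictured C5-H5 as stretched but still intact, with the hydrogen expected to lie roughly midway between its two carbons. The carbon-oxygen contact was expected to remain long, since the forecaster thought the ring could not bring O4 close until the hydrogen had largely left. The forecaster judged the overall change to be roughly thermoneutral, so that neither end should pull the saddle point toward itself. It assumed a synchronous four-centre process and therefore expected a central transition state.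

The optimised saddle point is the place to begin the comparison, and the breaking bond comes up there as the opening item. The calculation locates C5-H5 at 1.35 Å at the transition state, against C5-H5 at 1.11 Å at the reactant end of the path. The blind forecast of 1.35 Å for C5-H5 at the transition state was exactly right, which counts as a hit. The carbon-oxygen contact across the ring is the next distance of interest: the same structure has C5-O4 at 1.69 Å, and the path ends with C5-O4 at 1.35 Å at the product end of the path. On this distance, the blind forecast of 1.85 Å for C5-O4 at the transition state was 0.16 Å too long. The remaining side of the ring is the bond that receives the hydrogen, found as H5-C9 at 1.48 Å. The motion across the saddle point is marked by a single imaginary frequency of 1264i cm-1, in which H5-C9 makes up 52% of the stretching of the three forming and breaking bonds in the imaginary mode and C5-H5 makes up 44% of the stretching of the three forming and breaking bonds in the imaginary mode.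

How far the bonding has changed is a separate question from the distances, and it needs a definition: by bond order is meant the Wiberg bond order in the IAO basis, by charge the IAO charge, at B3LYP-D3(BJ)/def2-SVP. In these terms H5-C9 has covered 38% of the way to its product bond order at the transition state, C5-O4 has covered 48% of the way to its product bond order and C5-H5 has covered 48% of the way to its product bond order. On average the three forming and breaking bonds stand at 45% of their change in bond order, and the structure shows a synchronicity of 0.92 at the transition state. As to where the saddle point lies along the path, the blind forecast that the transition state would be central holds: the saddle point is central.

The energies come next, under one convention: the level is ωB97M-V/def2-TZVP//B3LYP-D3(BJ)/def2-SVP in the gas phase and the energies are given in electronic energy, unless something else is named; a barrier is counted from the complex of the two partners. The two ends of the path are separated by a 1.0 kcal/mol reaction energy in electronic energy between the minima at the two ends of the path at ωB97M-V/def2-TZVP//B3LYP-D3(BJ)/def2-SVP in the gas phase. Splitting the climb between the two molecules, the 31.9 kcal/mol of electronic energy to distort partner A, the 17.6 kcal/mol of electronic energy to distort partner B and the electronic interaction energy of 15.9 kcal/mol between them add up to the barrier of 65.4 kcal/mol in electronic energy above the separated molecules at B3LYP-D3(BJ)/def2-SVP in the gas phase. The height of the saddle point itself comes out as a barrier of 76.7 kcal/mol in electronic energy above the complex of the two partners at ωB97M-V/def2-TZVP//B3LYP-D3(BJ)/def2-SVP in the gas phase. The blind forecast of 48.0 kcal/mol for the barrier in electronic energy above the complex of the two partners at ωB97M-V/def2-TZVP//B3LYP-D3(BJ)/def2-SVP in the gas phase was 28.7 kcal/mol too low.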